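`CC(C)(C)Oc1cc[c:4](-[c:5]2[n:9][o:6][c:1](=O)[o:8]2)s1`

Draw the starting material and look at what hangs on the reacting atoms. C4 is a thiophene carbon next to the sulfur, and the other carbon bonded to that sulfur carries a tert-butoxy group. C4 also holds a five-membered ring made of C5, N9, O6, C1 and O8. N9 is bonded to O6, and C1 sits between O6 and O8 with a carbonyl oxygen of its own. The reaction as drawn is `CC(C)(C)Oc1cc[c:4](-[c:5]2[n:9][o:6][c:1](=O)[o:8]2)s1>>CC(C)(C)Oc1cc[c:4]([N:9]=[C:5]=[O:8])s1.O=[C:1]=[O:6]`. The step drawn here, read from left to right, is a loss of carbon dioxide from a dioxazolone to an isocyanate (the Lossen type). One bond forms, C4-N9, and three break: C4-C5, N9-O6 and C1-O8. So the thiophene ring ends up on N9, C5 stays between N9 and O8, and C1 leaves with O6 as carbon dioxide.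

From the structures one would expect the weak N9-O6 bond to set the height of the barrier, along with the loosening of C1-O8. The forecaster expected the formation of carbon dioxide to lower that barrier. The forecaster pictured an early transition state, with N9-O6 and C1-O8 partly stretched, C4-C5 still intact and C4-N9 just begun. After that barrier, carbon dioxide should leave and the thiophene ring should then swing across. The forecaster reasoned that C4-N9 would form as a bridge before C4-C5 let go because the electron-rich ring should prefer bridging to leaving nitrogen bare. The forecaster expected a path in two stages through one transition state, with loss of carbon dioxide and then the shift of the ring.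

Now the computed path. The setting, unless another is named: electronic energy, B3LYP-D3(BJ)/def2-SVP, the gas phase, with a barrier measured from the minimum at the reactant end of the path. Charges are IAO charges and bond orders are Wiberg bond orders in the IAO basis. The pair to watch is C4 and N9. 2% into the stretch of the path in which the bonds change, the electronic energy at B3LYP-D3(BJ)/def2-SVP in the gas phase stands at 11.4 kcal/mol above the minimum at the reactant end of the path; C4-N9 is 2.35 Å long (bond order 0.02), C4-C5 is 1.47 Å long (1.03), N9-O6 is 1.51 Å long (0.92), C1-O8 is 1.48 Å long (0.86). Where along that stretch does the transition state lie? 28% of the stretch of the path in which the bonds change lies before the transition state. On the place of the saddle point, the blind forecast that the transition state would be early does not hold: at the transition state the four forming and breaking bonds stand, on average, at 43% of their change in bond order; under 40% counts as early and over 60% as late, so it is central; the per cent of the stretch measures something else, the place on the way. How high is the climb to it? The calculation puts it at a barrier of 43.1 kcal/mol in electronic energy above the minimum at the reactant end of the path at ωB97M-V/def2-TZVP//B3LYP-D3(BJ)/def2-SVP in the gas phase. On the path's own footing the climb comes out as a barrier of 38.3 kcal/mol in electronic energy above the minimum at the reactant end of the path at B3LYP-D3(BJ)/def2-SVP in the gas phase. The blind forecast of 30.0 kcal/mol for the barrier in electronic energy above the minimum at the reactant end of the path at B3LYP-D3(BJ)/def2-SVP in the gas phase came out 8.3 kcal/mol too low.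

Do the bonds change together or one after the other? Along the path C1-O8 and N9-O6 change together. At N9, along the path C4-N9 lags behind N9-O6. Then the two bonds at C4: C4-N9 has made half of its change by 49% of the stretch of the path in which the bonds change, and C4-C5 has made half of its change by 65% of that stretch. Turning to the sequence at C4, the blind forecast that C4-N9 would change before C4-C5 along the path holds: along the path C4-N9 changes before C4-C5. The forecast that the path would run in two stages does not hold: along the path the bonds change in one stage.

Then C4-C5 is the bond to look at. 98% into the stretch of the path in which the bonds change, the electronic energy at B3LYP-D3(BJ)/def2-SVP in the gas phase stands at 13.6 kcal/mol below the minimum at the reactant end of the path; C4-N9 is 1.43 Å long (bond order 0.95), C4-C5 is 2.05 Å long (0.09), N9-O6 is 2.78 Å long (0.00), C1-O8 is 2.58 Å long (0.01). The point at 98% of that stretch is not the path's end: its energy stands 29.2 kcal/mol above the minimum at the product end of the path. The step has a reaction energy that comes to -42.8 kcal/mol in electronic energy between the minima at the two ends of the path at B3LYP-D3(BJ)/def2-SVP in the gas phase.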